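How high is the barrier of the step `C/[N+:9]([O-:6])=[CH:7]/c1cccc(C#N)c1.N#C[C:8]#[C:4]C#N>>C[N:9]1[O:6][C:4](C#N)=[C:8](C#N)[C@@H:7]1c1cccc(C#N)c1`, and which number does that phrase mean?

The ring in which the bonds change has five atoms: C7, C8, C4, O6 and N9. N9 carries a positive formal charge and O6 a negative one, while C7 stands doubly bonded to N9 and bears a benzene ring with a cyano group. C8 and C4 are the two triply bonded carbons, each with its own cyano group. C7-C8 forms and O6-C4 forms, and these two new bonds close the ring. C7-N9 drops to a single bond, and C8-C4 drops to a double bond.

The step drawn here, read from left to right, is a 1,3-dipolar cycloaddition of a nitrone to an alkyne.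

How high does the saddle point lie, and does one number say it? Unless something else is named, an energy here is an electronic energy at ωB97M-V/def2-TZVP on geometries from B3LYP-D3(BJ)/def2-SVP in the gas phase, and a barrier is counted from the separated molecules. The calculation gives the step a 7.1 kcal/mol barrier in electronic energy above the separated molecules at ωB97M-V/def2-TZVP//B3LYP-D3(BJ)/def2-SVP in the gas phase.

Zero-point energy is the next kind of energy, and with it the step has a 7.7 kcal/mol barrier in electronic energy with zero-point energy above the separated molecules at ωB97M-V/def2-TZVP//B3LYP-D3(BJ)/def2-SVP in the gas phase. Going from electronic energy to electronic energy with zero-point energy at B3LYP-D3(BJ)/def2-SVP in the gas phase moves the barrier, counted from the separated molecules, by 0.6 kcal/mol, which counts as about the same. Enthalpy comes next, with a 7.2 kcal/mol barrier in enthalpy above the separated molecules at ωB97M-V/def2-TZVP//B3LYP-D3(BJ)/def2-SVP in the gas phase. Going from electronic energy to enthalpy at B3LYP-D3(BJ)/def2-SVP in the gas phase moves the barrier, counted from the separated molecules, by 0.1 kcal/mol, which counts as about the same. Free energy follows, and the calculation arrives at an 18.7 kcal/mol barrier in free energy (harmonic, 1 atm) above the separated molecules at ωB97M-V/def2-TZVP//B3LYP-D3(BJ)/def2-SVP in the gas phase. Going from electronic energy to free energy (harmonic, 1 atm) at B3LYP-D3(BJ)/def2-SVP in the gas phase raises the barrier, counted from the separated molecules, by 11.6 kcal/mol.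

The treatment of low modes after Grimme gives each vibration an entropy between that of a harmonic oscillator and that of a free rotor, the softer the vibration the closer to the rotor, while zero-point energy and enthalpy stay harmonic. With this treatment the step has a 19.7 kcal/mol barrier in free energy (low modes after Grimme, 1 atm) above the separated molecules at ωB97M-V/def2-TZVP//B3LYP-D3(BJ)/def2-SVP in the gas phase. Going from electronic energy to free energy (low modes after Grimme, 1 atm) at B3LYP-D3(BJ)/def2-SVP in the gas phase raises the barrier, counted from the separated molecules, by 12.6 kcal/mol.

The standard state remains. In the harmonic treatment, the change of standard state leads to a 16.8 kcal/mol barrier in free energy (harmonic, 1 M) above the separated molecules at ωB97M-V/def2-TZVP//B3LYP-D3(BJ)/def2-SVP in the gas phase. Going from electronic energy to free energy (harmonic, 1 M) at B3LYP-D3(BJ)/def2-SVP in the gas phase raises the barrier, counted from the separated molecules, by 9.7 kcal/mol. With low modes after Grimme, the same change leads to a 17.8 kcal/mol barrier in free energy (low modes after Grimme, 1 M) above the separated molecules at ωB97M-V/def2-TZVP//B3LYP-D3(BJ)/def2-SVP in the gas phase. Going from electronic energy to free energy (low modes after Grimme, 1 M) at B3LYP-D3(BJ)/def2-SVP in the gas phase raises the barrier, counted from the separated molecules, by 10.7 kcal/mol.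

What do other levels give on the same geometries? With the saddle point and the minima on both sides kept as optimised at B3LYP-D3(BJ)/def2-SVP, the barrier in electronic energy above the separated molecules in the gas phase comes to 5.1 kcal/mol at B3LYP-D3(BJ)/def2-SVP, 5.3 kcal/mol at M06-2X/6-31G(d), 3.0 kcal/mol at PBE0-D3(BJ)/def2-SVP, 6.3 kcal/mol at PBE0-D3(BJ)/def2-TZVP and 7.1 kcal/mol at ωB97M-V/def2-TZVP. Taking them one at a time, set against B3LYP-D3(BJ)/def2-SVP, M06-2X/6-31G(d)//B3LYP-D3(BJ)/def2-SVP moves the barrier, counted from the separated molecules, by 0.1 kcal/mol, which counts as about the same, both in electronic energy in the gas phase. Next, set against B3LYP-D3(BJ)/def2-SVP, PBE0-D3(BJ)/def2-SVP//B3LYP-D3(BJ)/def2-SVP lowers the barrier, counted from the separated molecules, by 2.1 kcal/mol, both in electronic energy in the gas phase. Then, set against B3LYP-D3(BJ)/def2-SVP, PBE0-D3(BJ)/def2-TZVP//B3LYP-D3(BJ)/def2-SVP raises the barrier, counted from the separated molecules, by 1.2 kcal/mol, both in electronic energy in the gas phase.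

Where does the step lead? The calculation arrives at a reaction energy of -31.9 kcal/mol in electronic energy between the minima at the two ends of the path at B3LYP-D3(BJ)/def2-SVP in the gas phase. It also returns a reaction energy of -41.8 kcal/mol in electronic energy between the minima at the two ends of the path at ωB97M-V/def2-TZVP//B3LYP-D3(BJ)/def2-SVP in the gas phase.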